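Which bonds have to be made and broken in `CO[C:5]1=[C:3](c2ccccn2)[CH2:1][N:2]=[N:9][CH2:8]1>>CO[C:5]([C:3](c1ccccn1)=[CH2:1])=[CH2:8].[N:2]#[N:9]`?

As drawn, from left to right, this step is a retro-Diels-Alder loss of dinitrogen from a 3,6-dihydropyridazine to a diene.

Two bonds break, C1-N2 and C8-N9. Each of them joins a ring carbon to a ring nitrogen. The four other changes are changes of order between atoms already joined. C1-C3 rises to a double bond, and C5-C8 rises to a double bond. N9-N2 rises to a triple bond. C3-C5 drops to a single bond.

What does the reactant look like around these bonds? It is one six-membered ring of C5, C3, C1, N2, N9 and C8, read in that order and closed by the link from C8 back to C5. Its two double bonds are C3-C5 and N9-N2. C1 lies between C3 and N2, and C8 lies between C5 and N9.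

What sits at the reacting atoms? C1 and C8 carry two hydrogens each. N2 and N9 carry no substituent. C5 bears a methoxy group through its oxygen. C3 bears a pyridine ring, bound through the carbon next to the pyridine nitrogen. The two ends of the ring differ as drawn: C1-N2 lies on the side of the pyridine ring, and C8-N9 lies on the side of the methoxy group. The bonds within both groups stay as drawn on both sides of the arrow.

What is new on the right of the arrow? Two molecules stand where there was one. Dinitrogen has left the ring, and the carbons that remain form an open chain, a diene with methylene ends at C1 and C8. The methoxy group and the pyridine ring now stand on its two inner carbons.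

In this class one molecule passes through the saddle point; level, geometries and harmonic frequencies: B3LYP-D3(BJ)/def2-SVP; an ideal gas, 298.15 K, 1 atm; barriers count from the reactant at its lowest located minimum.

A Gibbs free energy of activation adds to the electronic barrier the changes in zero-point energy, thermal enthalpy and, times minus the temperature, entropy.

The barrier goes from 10.5 kcal/mol in electronic energy to 9.5 kcal/mol in free energy: by -1.0 kcal/mol.

Over 337 counted reactions of the class: a median of -1.9 kcal/mol, -2.3 kcal/mol to -1.3 kcal/mol for four in five; here it lies over that range.

A margin of 0.6 kcal/mol around the electronic barrier less 1.9 kcal/mol took in at least four in five of these reactions: keep it for a further reaction.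

10.5 kcal/mol less 1.9 kcal/mol leaves 8.6 kcal/mol; computed: 9.5 kcal/mol; the gap, 0.9 kcal/mol, lies outside the margin.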